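On the board we have `C[N:8]=[N+:6]=[N-:5]` and `CCC(=O)/[CH:9]=[CH:4]\C`, and the reaction as drawn is `C[N:8]=[N+:6]=[N-:5].CCC(=O)/[CH:9]=[CH:4]\C>>CCC(=O)[C@@H:9]1[N:5]=[N:6][N:8](C)[C@@H:4]1C`. Reading the labels, N8 carries a methyl group, N6 stands in the middle of the nitrogen chain, and N5 is its open end. On the alkene, C9 carries the carbonyl group and C4 carries a methyl group of its own. The two bonds that form are N8-C4 and N5-C9, and a ring of five atoms closes: C4, C9, N5, N6 and N8.

Our one change replaces the methyl group on N8 by a vinyl group, giving `C=C[N:8]=[N+:6]=[N-:5]`. The alkene stays as it is. We are touching N8 itself, an atom on which a new bond forms.

From these structures the forecaster reasoned that a methyl group on N8 would raise the filled orbitals of the azide slightly. That should help their interaction with the low-lying empty orbital of the enone. The forecaster thought that a vinyl group would draw the lone pair of N8 into conjugation. That conjugation should settle the ground state of the vinyl azide, and part of it would be lost on the way to the transition state. The forecaster concluded that the methyl member would have the lower barrier and named a size for the gap.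

The level is ωB97M-V/def2-TZVP//B3LYP-D3(BJ)/def2-SVP in the gas phase, the energies are given in electronic energy and a barrier is counted from the separated molecules, unless something else is named. The blind forecast that the methyl member would have the lower barrier holds: the barrier in electronic energy above the separated molecules at ωB97M-V/def2-TZVP//B3LYP-D3(BJ)/def2-SVP in the gas phase for the vinyl member, 17.0 kcal/mol, is higher than that for the methyl member, 15.9 kcal/mol. As to the size of the gap, the blind forecast of 2.0 kcal/mol for the gap by which the methyl member would lie below the other, both barriers taken in electronic energy above the separated molecules at ωB97M-V/def2-TZVP//B3LYP-D3(BJ)/def2-SVP in the gas phase, came out 0.9 kcal/mol too large, which counts as a hit. Going from the methyl member to the vinyl member, the barrier in electronic energy above the separated molecules at ωB97M-V/def2-TZVP//B3LYP-D3(BJ)/def2-SVP in the gas phase of the vinyl member lies 1.1 kcal/mol above that of the methyl member.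

Now we turn to the two transition states. At each one the reacting atoms form a ring of five atoms, with the carbonyl group on C9 s-cis. The bond orders are of Wiberg's kind, in the IAO basis, at B3LYP-D3(BJ)/def2-SVP. N8 is where we made the change. The bond to ask about next is N8-C4, and then N5-C9. The two members are about the same in the mean share of their change in bond order that the two forming bonds have made, the share of its change in bond order that N8-C4 has made and the share of its change in bond order that N5-C9 has made, all at the transition state. N8-C4 and N5-C9 are about equally far along at the transition state of the vinyl member.

How evenly do the two new bonds grow? The calculation has a synchronicity of 0.90 at the transition state of the methyl member, beside a synchronicity of 0.95 at the transition state of the vinyl member.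

Where on the path do these saddle points stand? The transition state is early in both members.

And where does the step end, once the ring is closed? The reaction energy in electronic energy between the separate, relaxed molecules of the two sides at ωB97M-V/def2-TZVP//B3LYP-D3(BJ)/def2-SVP in the gas phase for the methyl member, -31.0 kcal/mol, and that for the vinyl member, -31.4 kcal/mol, are about the same.

Last, we set the two barriers beside each other once more: the barrier in electronic energy above the separated molecules at B3LYP-D3(BJ)/def2-SVP in the gas phase for the methyl member, 10.3 kcal/mol, and that for the vinyl member, 11.0 kcal/mol, are about the same.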